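What sits on the reacting atoms, before anything is computed? The alkene `COC(=O)[C:6](NC(C)=O)=[CH2:2]` has two distinct ends: C2 is a bare methylene that carries hydrogens alone, and C6 carries two groups, an ester group and an acetamido group bound through its nitrogen. The other molecule, `[N-:9]=[N+:7]=[O:4]`, is an open chain of three atoms, N9, N7 and O4, drawn with the formal positive charge on N7 and the formal negative charge on N9. Its two ends are N9 and O4.

What has to be known next is which end meets which carbon. Each end can meet either carbon, and that gives a fork. On the substituted carbon at nitrogen path, `[N-:9]=[N+:7]=[O:4].COC(=O)[C:6](NC(C)=O)=[CH2:2]>>COC(=O)[C@:6]1(NC(C)=O)[N:9]=[N:7][O:4][CH2:2]1`, O4-C2 forms and N9-C6 forms. On the substituted carbon at oxygen path, `[N-:9]=[N+:7]=[O:4].COC(=O)[C:6](NC(C)=O)=[CH2:2]>>COC(=O)[C@:6]1(NC(C)=O)[O:4][N:7]=[N:9][CH2:2]1`, O4-C6 forms and N9-C2 forms. In both paths C2-C6 drops to a single bond and O4-N7 drops to a single bond. In both, the reacting atoms form a ring of five atoms at the transition state, and in both transition states the ester carbonyl group is s-trans to the reacting C2-C6 double bond.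

What could be said from the structures alone? The forecaster reasoned that N9 would be the nucleophilic end of the chain and O4 the electrophilic end, which is probably mistaken, since in nitrous oxide the oxygen is normally the nucleophilic end and the terminal nitrogen the electrophilic one. It reasoned that the acetamido group would push density onto C2 and that the ester group would pull density away from C6. It concluded that C2 should then attract the nitrogen end and C6 should accept the oxygen end, a mistaken step that on the forecaster's own premises pairs like with like, whereas an electron-rich carbon attracts the electrophilic end. A carbon bearing both a nitrogen and an oxygen should also add stabilisation at the transition state. The forecaster expected that the substituted carbon at oxygen path would have the clearly lower barrier, by a clear margin.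

Energies are given in electronic energy at ωB97M-V/def2-TZVP//B3LYP-D3(BJ)/def2-SVP in the gas phase, unless something else is named, and a barrier is counted from the separated molecules. On the order of the two barriers: the blind forecast that the substituted carbon at oxygen path would have the lower barrier holds: the barrier in electronic energy above the separated molecules at ωB97M-V/def2-TZVP//B3LYP-D3(BJ)/def2-SVP in the gas phase on the substituted carbon at nitrogen path, 30.8 kcal/mol, is higher than that on the substituted carbon at oxygen path, 28.3 kcal/mol. The blind forecast of 4.0 kcal/mol for the gap by which the substituted carbon at oxygen path would lie below the other, both barriers taken in electronic energy above the separated molecules at ωB97M-V/def2-TZVP//B3LYP-D3(BJ)/def2-SVP in the gas phase, came out 1.5 kcal/mol too large, which counts as a hit.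

What does the calculation give for the gap itself? The barrier in electronic energy above the separated molecules at ωB97M-V/def2-TZVP//B3LYP-D3(BJ)/def2-SVP in the gas phase of the substituted carbon at nitrogen path lies 2.5 kcal/mol above that of the substituted carbon at oxygen path. With these two barriers in place, the substituted carbon at oxygen path is favoured over the substituted carbon at nitrogen path, of the paths computed.

What separates the two transition states? The terms come first: the charges are IAO charges and the bond orders are of Wiberg's kind, in the IAO basis, at B3LYP-D3(BJ)/def2-SVP. How far along is each path at its transition state? The transition state of the substituted carbon at oxygen path is early, and the transition state of the substituted carbon at nitrogen path is central. For a figure on that progress, the mean share of their change in bond order that the two forming bonds have made at the transition state of the substituted carbon at oxygen path, 38%, is smaller than that at the transition state of the substituted carbon at nitrogen path, 44%.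

Do the two forming bonds of a path share the change evenly? The synchronicity at the transition state of the substituted carbon at nitrogen path, 0.90, is larger than that at the transition state of the substituted carbon at oxygen path, 0.59. For the direction on the substituted carbon at oxygen path, N9-C2 is further along than O4-C6 at the transition state of the substituted carbon at oxygen path.

And the two products? The reaction energy in electronic energy between the separate, relaxed molecules of the two sides at ωB97M-V/def2-TZVP//B3LYP-D3(BJ)/def2-SVP in the gas phase on the substituted carbon at nitrogen path, -5.0 kcal/mol, is higher than that on the substituted carbon at oxygen path, -8.6 kcal/mol. What of the level used for the geometries? The barrier in electronic energy above the separated molecules at B3LYP-D3(BJ)/def2-SVP in the gas phase on the substituted carbon at oxygen path, 21.2 kcal/mol, is lower than that on the substituted carbon at nitrogen path, 26.3 kcal/mol.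

That leaves the charges on the two ends of the chain at the transition state. The charge on N9 at the transition state of the substituted carbon at oxygen path, -0.15 e, is more positive than that at the transition state of the substituted carbon at nitrogen path, -0.18 e. The charge on O4 at the transition state of the substituted carbon at nitrogen path, -0.25 e, is more positive than that at the transition state of the substituted carbon at oxygen path, -0.33 e. Does the charge on O4 at the transition state go along with the barrier in this pair? In this pair the lower barrier in electronic energy above the separated molecules at ωB97M-V/def2-TZVP//B3LYP-D3(BJ)/def2-SVP in the gas phase goes with the more negative charge on O4 at the transition state.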